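Picture what the forecaster had on the desk: the drawn structures of two molecules and a ring, the list of bonds that change, and the question. What was missing? Every number. You can stand in the same place for a moment. The reaction is `C[C:5](=[CH2:9])[C:4](F)=[CH2:3].[CH2:2]=[O:6]>>C[C:5]1=[C:4](F)[CH2:3][O:6][CH2:2][CH2:9]1`, and partner A is `[CH2:9]=[C:5](C)[C:4](=[CH2:3])F`, which bears C3, C4, C5 and C9, and partner B is `[CH2:2]=[O:6]`, which bears C2 and O6. In partner A the fluorine sits on C4 and the methyl group on C5, and the two methylene ends are C3 and C9. In the product, `C[C:5]1=[C:4](F)[CH2:3][O:6][CH2:2][CH2:9]1`, you find a six-membered ring with one oxygen in it. C9-C2 forms and C3-O6 forms. C5-C4 rises to a double bond, C9-C5 drops to a single bond, and so do C4-C3 and C2-O6.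

How did the reasoning go from there? The forecaster reasoned that the carbonyl partner has no strong acceptor attached to its double bond. It reasoned that the methyl group and the fluorine push electron density into the four-carbon partner. The pairing was thought to be one of a weak giver with a weak taker, so the climb should be harder than with an activated alkene. The forecaster thought that the oxygen end would ease the mismatch of the orbitals somewhat, and that the climb would stay below that of a wholly unactivated case.

What about the two new bonds? The forecaster argued that C9 would be the more nucleophilic end because it stands next to the methyl-bearing C5. It reasoned that C2 would be the electrophilic site of the carbonyl group. The main contact should therefore be C9-C2, and that bond was expected to be the shorter one at the saddle point. C3-O6 was expected to be clearly longer there. As for the place of the saddle point, the forecaster judged that an unactivated partner and a not extreme release of energy should put it about midway.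

Now let the calculation speak, geometry to begin with. How close have the two carbon atoms come? The optimised saddle point has C9-C2 at 1.96 Å at the transition state, and the forecast of 2.10 Å for C9-C2 came out 0.14 Å too long, which counts as a hit. For scale, the finished ring shows C9-C2 at 1.53 Å at the product end of the path. Turn to the oxygen end of the ring. There you meet C3-O6 at 2.12 Å at the transition state. On that distance, the forecast of 2.45 Å for C3-O6 came out 0.33 Å too long.

A length tells you how near the atoms are; how much bonding is there? A word on the measure before you read on: the bond orders are of Wiberg's kind, in the IAO basis and the charges are IAO charges, at B3LYP-D3(BJ)/def2-SVP. By this measure, the bond order of C9-C2 at the transition state, 0.52, is larger than that of C3-O6, 0.32. Set against the product, C9-C2 has covered 52% of the way to its product bond order at the transition state, and C3-O6 has covered 31% of the way to its product bond order. Where on the way does that place the saddle point as a whole? In the calculation, the two forming bonds have made 42% of their change in bond order on average. The blind forecast that the transition state would be central holds: the transition state is central.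

Does charge move between the partners on the way up? It does: partner A has given up 0.23 e of charge at the transition state.

You still need the height of the climb. The convention comes in front of any energy: the level is ωB97M-V/def2-TZVP//B3LYP-D3(BJ)/def2-SVP in the gas phase and the energies are given in electronic energy, unless something else is named; a barrier is counted from the separated molecules. What does it cost to bend the two molecules into shape? You pay 25.0 kcal/mol of electronic energy to distort partner A into its transition-state shape at B3LYP-D3(BJ)/def2-SVP in the gas phase. The carbonyl molecule asks for 13.0 kcal/mol of electronic energy to distort partner B into its transition-state shape at B3LYP-D3(BJ)/def2-SVP in the gas phase. Against these stands an electronic interaction energy of -19.0 kcal/mol between the two distorted partners at the transition state at B3LYP-D3(BJ)/def2-SVP in the gas phase. At the geometry's own level the result is an 18.9 kcal/mol barrier in electronic energy above the separated molecules at B3LYP-D3(BJ)/def2-SVP in the gas phase. The end of the path lies at a reaction energy of -31.0 kcal/mol in electronic energy between the separate, relaxed molecules of the two sides at ωB97M-V/def2-TZVP//B3LYP-D3(BJ)/def2-SVP in the gas phase. And the height that was asked for? The single-point energy on the same geometry yields a 24.6 kcal/mol barrier in electronic energy above the separated molecules at ωB97M-V/def2-TZVP//B3LYP-D3(BJ)/def2-SVP in the gas phase. For this quantity, the blind forecast of 27.0 kcal/mol for the barrier in electronic energy above the separated molecules at ωB97M-V/def2-TZVP//B3LYP-D3(BJ)/def2-SVP in the gas phase came out 2.4 kcal/mol too high.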